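`COC(=O)c1ccc([C@@:4]2(C(F)(F)F)[CH2:5][C:9](=O)[O:7]2)cc1`

The bonds that have to break are C5-C9 and C4-O7, in `COC(=O)c1ccc([C@@:4]2(C(F)(F)F)[CH2:5][C:9](=O)[O:7]2)cc1>>COC(=O)c1ccc([C:4](C(F)(F)F)=[CH2:5])cc1.O=[C:9]=[O:7]`. The step drawn here, read from left to right, is a loss of carbon dioxide from a beta-lactone ([2+2] cycloreversion to an alkene). On the left stands one molecule, a benzene ring with two groups para to each other: a methyl ester and a four-membered lactone ring, attached through a ring carbon that also carries a trifluoromethyl group. That carbon is C4, a stereocentre as drawn, and it holds the ring oxygen O7. Next to it in the ring lies C5, a plain methylene with two hydrogens. C9 is the lactone's carbonyl carbon, with an oxygen outside the ring double-bonded to it. On the right stand two separate molecules. One is carbon dioxide, built from C9, O7 and that carbonyl oxygen. The other is an aryl alkene with C5 as its methylene end; its inner carbon, C4, carries the trifluoromethyl group and the benzene ring and bears no stereo mark. The product side joins no pair of atoms that was unjoined in the lactone, and the breaking of C5-C9 and C4-O7 is what separates the two molecules. C4-C5 rises to a double bond in the alkene, and O7-C9 rises to a double bond in carbon dioxide. A single level serves throughout, B3LYP-D3(BJ)/def2-SVP in the gas phase, for geometries and harmonic frequencies too; the class is one in which one molecule becomes two; a reaction energy here is the product side's energy less the reactant side's, taken between the separate, relaxed molecules of the two sides. This step has an electronic reaction energy of -10.4 kcal/mol; with zero-point energy it stands at -12.6 kcal/mol: a correction of -2.2 kcal/mol. Every vibration keeps some energy even at absolute zero, its zero-point energy; where one molecule splits, some of its vibrations turn into translation and rotation of the two parts, which takes from the product side's zero-point energy. Whatever the class, over 8,144 computed steps in which one molecule becomes two, the largest with 24 non-hydrogen atoms, the middle one of the corrections is -3.8 kcal/mol; four in five stay between -5.0 kcal/mol and -2.4 kcal/mol; so a step of no known class is estimated by its electronic reaction energy less 3.8 kcal/mol, with 1.4 kcal/mol as the margin. The 172 steps counted for this class have their median correction at -2.6 kcal/mol, and four in five of the corrections lie between -3.2 kcal/mol and -2.3 kcal/mol; this step's own correction lies over that range. On a further step of the class the estimate of the reaction energy with zero-point energy is its electronic reaction energy less 2.6 kcal/mol, give or take 0.6 kcal/mol, that range's farthest reach from its median; neither margin says how accurate a reaction energy is at this level: each measures the spread of the correction. For this step the count of molecules alone leads to -14.2 kcal/mol, the calculation to -12.6 kcal/mol: a gap of 1.6 kcal/mol, outside the count's margin of 1.4 kcal/mol. The class's rule on this step: -10.4 kcal/mol less 2.6 kcal/mol gives -13.0 kcal/mol, 0.4 kcal/mol from the computed -12.6 kcal/mol, inside the class's margin of 0.6 kcal/mol; here the class's rule comes nearer; a step beyond the end of the class's range that lies nearer the median can still lie inside the class's margin, which is that range's longer side.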